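`Cl[C:8]#[N+:2][O-:3].COC(=O)c1cccc(/[CH:9]=[N:6]/C)c1`

The bonds to account for are C8-N6 and O3-C9, both new, in the step `Cl[C:8]#[N+:2][O-:3].COC(=O)c1cccc(/[CH:9]=[N:6]/C)c1>>COC(=O)c1cccc([C@H:9]2[O:3][N:2]=[C:8](Cl)[N:6]2C)c1`. The drawing shows the two molecules staying whole and joining at both ends. What else has to change? On the left, C8 carries the chlorine and is triply bonded to N2, which carries O3; N2 bears a formal positive charge and O3 a formal negative one. In the partner, C9 carries a hydrogen and the benzene ring with its ester group, and it is doubly bonded to N6, which carries the methyl group. On the right, C8-N2 is drawn double, and N6-C9 drops to a single bond. C9, O3, N2, C8 and N6 make up a ring of five atoms in the product, and the formal charges are gone.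

As drawn, from left to right, this step is a 1,3-dipolar cycloaddition of a nitrile oxide to an imine.

At the saddle point, the reacting atoms form a ring of five atoms. Two things have to be known about that structure. How high does it stand above the separated molecules, and how much of that figure belongs to the level of theory? Neither question can be put without naming a level. The saddle point and the minima on both sides were optimised at B3LYP-D3(BJ)/def2-SVP, and every other level here is a single point on those structures.

The level is B3LYP-D3(BJ)/def2-SVP in the gas phase, the energies are given in electronic energy and a barrier is counted from the separated molecules, unless something else is named. The calculation finds a barrier of 2.0 kcal/mol in electronic energy above the separated molecules at B3LYP-D3(BJ)/def2-SVP in the gas phase. For the whole step there is a reaction energy that comes to -46.4 kcal/mol in electronic energy between the separate, relaxed molecules of the two sides at B3LYP-D3(BJ)/def2-SVP in the gas phase.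

A sceptic now holds the structures still and changes only what is computed on them. What does B3LYP-D3(BJ)/def2-TZVP make of this saddle point? It yields a barrier of 4.4 kcal/mol in electronic energy above the separated molecules at B3LYP-D3(BJ)/def2-TZVP//B3LYP-D3(BJ)/def2-SVP in the gas phase. The step as a whole then shows a reaction energy that comes to -42.1 kcal/mol in electronic energy between the separate, relaxed molecules of the two sides at B3LYP-D3(BJ)/def2-TZVP//B3LYP-D3(BJ)/def2-SVP in the gas phase. In electronic energy in the gas phase, the change from B3LYP-D3(BJ)/def2-SVP to B3LYP-D3(BJ)/def2-TZVP//B3LYP-D3(BJ)/def2-SVP raises the barrier, counted from the separated molecules, by 2.4 kcal/mol.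

What stands at B3LYP/6-31G(d)? Here the structures carry a barrier of 9.3 kcal/mol in electronic energy above the separated molecules at B3LYP/6-31G(d)//B3LYP-D3(BJ)/def2-SVP in the gas phase. Across the step there is a reaction energy that comes to -42.5 kcal/mol in electronic energy between the separate, relaxed molecules of the two sides at B3LYP/6-31G(d)//B3LYP-D3(BJ)/def2-SVP in the gas phase. In electronic energy in the gas phase, the change from B3LYP-D3(BJ)/def2-SVP to B3LYP/6-31G(d)//B3LYP-D3(BJ)/def2-SVP raises the barrier, counted from the separated molecules, by 7.3 kcal/mol.

One question remains open: what stands at M06-2X/6-31G(d) and at M06-2X/6-311+G(d,p)? The first of these two levels has a barrier of 6.3 kcal/mol in electronic energy above the separated molecules at M06-2X/6-31G(d)//B3LYP-D3(BJ)/def2-SVP in the gas phase. Its figure for the step is a reaction energy that comes to -56.1 kcal/mol in electronic energy between the separate, relaxed molecules of the two sides at M06-2X/6-31G(d)//B3LYP-D3(BJ)/def2-SVP in the gas phase. In electronic energy in the gas phase, the change from B3LYP-D3(BJ)/def2-SVP to M06-2X/6-31G(d)//B3LYP-D3(BJ)/def2-SVP raises the barrier, counted from the separated molecules, by 4.3 kcal/mol.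

The second of the two has a barrier of 6.0 kcal/mol in electronic energy above the separated molecules at M06-2X/6-311+G(d,p)//B3LYP-D3(BJ)/def2-SVP in the gas phase. For the step it brings a reaction energy that comes to -53.4 kcal/mol in electronic energy between the separate, relaxed molecules of the two sides at M06-2X/6-311+G(d,p)//B3LYP-D3(BJ)/def2-SVP in the gas phase. In electronic energy in the gas phase, the change from B3LYP-D3(BJ)/def2-SVP to M06-2X/6-311+G(d,p)//B3LYP-D3(BJ)/def2-SVP raises the barrier, counted from the separated molecules, by 4.0 kcal/mol.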